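Before any number is trusted, what do the drawn structures themselves say? The reactant `C[CH:6]([O:3][OH:4])[CH:8](C)C` carries a hydroperoxy group on C6: O3 is bonded to C6, O4 to O3, and H4 sits on O4. C6 also bears a methyl group and a hydrogen. Its neighbour C8 bears two methyl groups and a hydrogen, an isopropyl unit. The products are `C/[CH:6]=[O+:3]/[O-:4]`, drawn with a formal positive charge on O3 and a formal negative charge on O4, and propane, `C[CH2:8]C`.

What has to happen to get from one side to the other? The carbon skeleton is cut where C6-C8 breaks. The hydroxyl hydrogen leaves its oxygen, so O4-H4 breaks. The same hydrogen ends on the isopropyl carbon, where C8-H4 forms. In the drawings C6-O3 rises to a double bond. The oxygen-oxygen link is drawn single on both sides and stays.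

The saddle point and the minima on both sides of it were optimised at B3LYP-D3(BJ)/def2-SVP; each further level is a single point on those geometries. What must be fixed before an energy means anything? The convention: what follows is electronic energy at B3LYP-D3(BJ)/def2-SVP in the gas phase wherever nothing else is named, with each barrier counted from the minimum at the reactant end of the path.

How high is the climb, and how does the answer depend on which level is asked? Starting with the geometry's own level, then the same level without its correction term, then the remaining one, on the geometries optimised at B3LYP-D3(BJ)/def2-SVP, the saddle point's and those of the minima on both sides, the barrier in electronic energy above the minimum at the reactant end of the path in the gas phase comes to 66.2 kcal/mol at B3LYP-D3(BJ)/def2-SVP, 65.8 kcal/mol at B3LYP/def2-SVP and 70.8 kcal/mol at ωB97M-V/def2-TZVP.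

What does the step cost between its two ends? For the optimisation level the computed answer is a reaction energy of 41.6 kcal/mol in electronic energy between the minima at the two ends of the path at B3LYP-D3(BJ)/def2-SVP in the gas phase. The second level yields a reaction energy of 38.9 kcal/mol in electronic energy between the minima at the two ends of the path at B3LYP/def2-SVP//B3LYP-D3(BJ)/def2-SVP in the gas phase. From the third comes a reaction energy of 45.4 kcal/mol in electronic energy between the minima at the two ends of the path at ωB97M-V/def2-TZVP//B3LYP-D3(BJ)/def2-SVP in the gas phase.

How far does each single point stand from the optimisation level for this one barrier? For the first of them, going from B3LYP-D3(BJ)/def2-SVP to B3LYP/def2-SVP//B3LYP-D3(BJ)/def2-SVP, in electronic energy in the gas phase, moves the barrier, counted from the minimum at the reactant end of the path, by 0.3 kcal/mol, which counts as about the same. For the other, going from B3LYP-D3(BJ)/def2-SVP to ωB97M-V/def2-TZVP//B3LYP-D3(BJ)/def2-SVP, in electronic energy in the gas phase, raises the barrier, counted from the minimum at the reactant end of the path, by 4.7 kcal/mol.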